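`Clc1ccc(/[CH:8]=[S+:2]/[O-:7])cc1.N#CC[C:3]#[CH:4]`

The ring to watch is the one of five atoms at the transition state, C8, S2, O7, C4 and C3, in this reaction: `Clc1ccc(/[CH:8]=[S+:2]/[O-:7])cc1.N#CC[C:3]#[CH:4]>>N#CC[C:3]1=[CH:4][O:7][S:2][C@@H:8]1c1ccc(Cl)cc1`. One molecule carries a benzene ring with a chlorine on it and, para to the chlorine, C8. C8 bears a hydrogen and has a double bond to S2. S2 has a formal plus charge and is bonded to O7, which has a formal minus charge. That gives a chain of three atoms, C8, S2 and O7, with C8 and O7 as its ends. The other molecule is a terminal alkyne: C4 bears the hydrogen, C3 bears a methylene group, and the methylene group carries the cyano group. Neither the cyano group nor the chlorophenyl group has an atom among the five.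

Which alkyne carbon meets which end of the chain? The drawn product answers that: C3 is bonded to C8, and C4 is bonded to O7. Walk round the product and you pass C3, C4, O7, S2 and C8, then back to C3: a ring of five atoms. The methylene group with its cyano group stays on C3, and the hydrogen stays on C4. C8 keeps its hydrogen and its chlorophenyl group, and with S2 and C3 as its other two neighbours it is a stereocentre in the product as drawn. S2 has single bonds to O7 and to C8, and the drawing of the product shows no formal charge on any atom. The bond O7-S2 is drawn single on both sides of the arrow.

How high is the barrier to this ring closure?

Each number in a solvent rests on single points at the gas-phase geometries, in electronic energy at B3LYP-D3(BJ)/def2-SVP, and is set against the gas phase; the barrier is counted from the complex of the two partners; up to 0.5 kcal/mol counts as about the same. For this ring closure the calculation gives a barrier of 18.1 kcal/mol in the gas phase. For acetonitrile, the conductor-like model lowers the barrier by 0.1 kcal/mol; SMD lowers it by 0.4 kcal/mol: both count as about the same as in the gas phase. For toluene, the conductor-like model lowers the barrier by 0.1 kcal/mol; SMD leaves it unchanged to the tenth of a kcal/mol: both count as about the same as in the gas phase. Between the two solvents in the conductor-like model the barrier differs by 0.0 kcal/mol, which counts as about the same. The charges are IAO charges. The labelled atoms are C8, S2 and O7 of the chain and C3 and C4 of the alkyne; at them C8-C3 and O7-C4 form, C8-S2 drops to a single bond and C3-C4 drops to a double bond. Signs aside, the labelled atoms bear 0.42 e less charge at the transition state than at the reactant end of the path. Of every 100 steps computed alike whose labelled atoms bear over 0.10 e less charge, signs aside, at the transition state, acetonitrile in the conductor-like model lowers the barrier in 30, leaves it about the same in 35 and raises it in 35: this step is one of the 35 with about the same barrier; in SMD acetonitrile leaves this step's barrier about the same.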